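`c1cc(-c2ccoc2)[n:6][c:3]([N:7]=[N+:8]=[N-:4])c1>>c1cc(-c2ccoc2)[n:6]2[n:4][n:8][n:7][c:3]2c1`

`CCCc1ccc[c:3]([N:7]=[N+:8]=[N-:4])[n:6]1>>CCCc1ccc[c:3]2[n:7][n:8][n:4][n:6]12`

The pair shown is made of two reactions of a single class: each time, from left to right as drawn, an azide-tetrazole ring closure.

In the 3-furyl member and the propyl member alike, the left-hand side is a six-membered ring holding one ring nitrogen, N6, with an azide chain on the neighbouring ring carbon, C3. That chain runs from C3 through N7 and N8 to the terminal nitrogen N4, with a formal plus charge on N8 and a formal minus charge on N4. The right-hand side of each reaction is again a single molecule, in which a five-membered tetrazole ring is fused to a six-membered ring. The two rings share C3 and N6. The right-hand side has one bond that the left-hand side lacks, N6-N4, which closes the new ring, and no bond drawn on the left-hand side is gone. The formal charges of the azide chain are absent from the right-hand side. C3-N7, a single bond on the left-hand side, gains double-bond character. The changed group stands on the second ring carbon bonded to N6: a 3-furyl ring in the 3-furyl member, a straight propyl chain in the propyl member. On both sides of each reaction, that group sits next to N6.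

Two reaction energies within 1.0 kcal/mol of each other are too close to call; otherwise the more negative one is named as the lower; the four reaction energies are electronic energies, computed at B3LYP-D3(BJ)/def2-SVP; one definition serves both members: right-hand side less left-hand side, taken between the reactant and the product, each at its lowest located minimum; in the solvent model no structure is relaxed again: reactants and products stand as optimised in the gas phase.

The 3-furyl member has a reaction energy of 0.0 kcal/mol in the gas phase, the propyl member one of -0.7 kcal/mol, 0.7 kcal/mol from each other: no lower member is named.

In a conductor-like polarizable continuum model of acetonitrile the reaction energy of the 3-furyl member is -4.6 kcal/mol and that of the propyl member -6.4 kcal/mol; the difference comes to 1.8 kcal/mol, and the lower value belongs to the propyl member.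

Run the propyl member's reaction forwards and the 3-furyl member's backwards, on paper: the energy of that exchange is the propyl member's reaction energy less the 3-furyl member's.

On going from the gas phase to the conductor-like model of acetonitrile the reaction energy of the 3-furyl member shifts by -4.6 kcal/mol, the one of the propyl member by -5.7 kcal/mol: the difference goes from -0.7 kcal/mol to -1.8 kcal/mol, a change of 1.1 kcal/mol.

From 187 reactions of this class 228 pairs were formed and counted: 0.4 kcal/mol is the median size of a difference's change, 5.8 kcal/mol that of a reaction energy's shift; in eight pairs out of ten the change is 0.8 kcal/mol or less; a lower member can be named in the gas phase in 61 pairs: in the conductor-like model of acetonitrile the same member is lower in 47, the other in none, and the call is too close in 14; the pairs counted for the class include this pair.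

For a pair of the class that was not counted, no correction is applied: the difference in the gas phase is taken over in the conductor-like model of acetonitrile, and eight times out of ten that misses by 0.8 kcal/mol or less; the ranking is kept in 47 of 61 ranked pairs; one reaction energy alone shifts by 5.8 kcal/mol in the median, at least double the 0.4 kcal/mol of a difference; the 0.8 kcal/mol reflects how the differences scatter, not how accurate the continuum model is.

Held against that rule, this pair's difference changes by 1.1 kcal/mol, outside the rule's 0.8 kcal/mol; and a ranking is possible in the conductor-like model of acetonitrile (the propyl member lower) but not in the gas phase.

How often such an estimate holds was counted on some computed cases of the class; for further cases it may hold less often.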